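Question: for the loss of ethene from `NCCCC(=O)C(N)=O`, how high is the barrier at each level applied to the same set of stationary points, and how does each number move against the level of the geometry?

Answer. The labelled reaction is `NC(=O)[C:2](=O)[CH2:7][CH2:5][CH2:9]N>>[CH2:7]=[CH2:5].NC(=O)[C:2](=O)[CH2:9]N`. In the reactant, C2 is a ketone carbon that carries a primary amide group on one side and the methylene C7 on the other. C7 is bonded to the methylene C5, and C5 to the methylene C9, which bears the amino group. The products are ethene, `[CH2:7]=[CH2:5]`, built from C7 and C5, and the chain without these two carbons, `N[CH2:9][C:2](=O)C(N)=O`, in which C9 is bonded to C2. Reading the two sides against each other gives the changes. C7-C2 breaks and C9-C5 breaks, which frees the two middle carbons. C7-C5 rises to a double bond. C9-C2 forms, so the aminomethyl end takes the place of C7 on the ketone carbon. At the saddle point the reacting atoms C2, C7, C5 and C9 form a ring of four atoms.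

Two carbon-carbon bonds are given up and one is made in the same step. How high is the climb, and what does each level make of it? A convention is needed to begin with: barriers are counted from the minimum at the reactant end of the path; unless something else is named they are given in electronic energy, in the gas phase, at B3LYP-D3(BJ)/def2-SVP.

For the climb itself, with the saddle point and the minima on both sides kept as optimised at B3LYP-D3(BJ)/def2-SVP, the barrier in electronic energy above the minimum at the reactant end of the path in the gas phase comes to 87.7 kcal/mol at B3LYP/def2-SVP, 87.7 kcal/mol at ωB97M-V/def2-TZVP and 86.1 kcal/mol at B3LYP-D3(BJ)/def2-SVP.

What does the step cost between its two ends? At the geometry's own level the calculation gives a reaction energy of 23.9 kcal/mol in electronic energy between the minima at the two ends of the path at B3LYP-D3(BJ)/def2-SVP in the gas phase. The first single point gives a reaction energy of 23.2 kcal/mol in electronic energy between the minima at the two ends of the path at B3LYP/def2-SVP//B3LYP-D3(BJ)/def2-SVP in the gas phase. The second single point gives a reaction energy of 24.0 kcal/mol in electronic energy between the minima at the two ends of the path at ωB97M-V/def2-TZVP//B3LYP-D3(BJ)/def2-SVP in the gas phase.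

Now the shifts of the barrier, in the same order of levels. According to the calculation, going from B3LYP-D3(BJ)/def2-SVP to B3LYP/def2-SVP//B3LYP-D3(BJ)/def2-SVP, in electronic energy in the gas phase, raises the barrier, counted from the minimum at the reactant end of the path, by 1.7 kcal/mol. For the second single point, going from B3LYP-D3(BJ)/def2-SVP to ωB97M-V/def2-TZVP//B3LYP-D3(BJ)/def2-SVP, in electronic energy in the gas phase, raises the barrier, counted from the minimum at the reactant end of the path, by 1.6 kcal/mol.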